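`CC[C:8]#[N+:6][N-:7]/[C:4](C)=[N:9]/c1ccccc1`

Look at the ends of the chain first: an ethyl group sits on C8, a methyl group sits on C4, and the phenyl ring hangs on N9, as drawn in `CC[C:8]#[N+:6][N-:7]/[C:4](C)=[N:9]/c1ccccc1>>CC[c:8]1[n:6][n:7][c:4](C)[n:9]1-c1ccccc1`.

As drawn, from left to right, this step is a ring closure of an N-imidoyl nitrile imine to a 4H-1,2,4-triazole.

In the left-hand structure C8 is triply bonded to N6, N6 carries the formal plus charge, and N7 carries the formal minus charge. C4 is doubly bonded to N9. The chain runs from C8 through N6, N7 and C4 to N9, so a new bond between its two ends closes a ring. That new bond is C8-N9. The product is a five-membered ring with three nitrogens in it, and the phenyl ring stays on N9.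

A synthetic chemist handed a barrier for this closure has some plain questions. How high is the climb to the saddle point? Which of several correct numbers is being quoted? Where does the count begin, and where does the step end up?

Before any number, the ground rules: here the level is ωB97M-V/def2-TZVP//B3LYP-D3(BJ)/def2-SVP in the gas phase, energies are told in electronic energy and a barrier is measured from the reactant at its lowest located minimum, save where something else is named.

The bare climb comes out as a barrier of 3.3 kcal/mol above the reactant at its lowest located minimum, in electronic energy at ωB97M-V/def2-TZVP//B3LYP-D3(BJ)/def2-SVP in the gas phase.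

What happens as the vibrations and the heat terms come in, one at a time? The first rung is a barrier of 2.9 kcal/mol above the reactant at its lowest located minimum, in electronic energy with zero-point energy at ωB97M-V/def2-TZVP//B3LYP-D3(BJ)/def2-SVP in the gas phase. Next comes a barrier of 2.3 kcal/mol above the reactant at its lowest located minimum, in enthalpy at ωB97M-V/def2-TZVP//B3LYP-D3(BJ)/def2-SVP in the gas phase.

The free energy of activation is the free-energy difference between the saddle point and the starting molecule, the quantity that enters a rate constant.

For this quantity the calculation arrives at a barrier of 4.5 kcal/mol above the reactant at its lowest located minimum, in free energy (harmonic, 1 atm) at ωB97M-V/def2-TZVP//B3LYP-D3(BJ)/def2-SVP in the gas phase. A different handling of the soft vibrations yields a barrier of 3.8 kcal/mol above the reactant at its lowest located minimum, in free energy (low modes after Grimme, 1 atm) at ωB97M-V/def2-TZVP//B3LYP-D3(BJ)/def2-SVP in the gas phase. With the standard state moved, the harmonic route gives a barrier of 4.5 kcal/mol above the reactant at its lowest located minimum, in free energy (harmonic, 1 M) at ωB97M-V/def2-TZVP//B3LYP-D3(BJ)/def2-SVP in the gas phase. The other route gives a barrier of 3.8 kcal/mol above the reactant at its lowest located minimum, in free energy (low modes after Grimme, 1 M) at ωB97M-V/def2-TZVP//B3LYP-D3(BJ)/def2-SVP in the gas phase.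

Now the starting point. So far the zero has been the reactant at its lowest located minimum. The minimum at the reactant end of the path is a starting point of its own, and counting from there gives a barrier of 3.3 kcal/mol above the minimum at the reactant end of the path, in electronic energy at ωB97M-V/def2-TZVP//B3LYP-D3(BJ)/def2-SVP in the gas phase.

Where does the step lead, once the ring is shut?

The closure shows a reaction energy that comes to -59.1 kcal/mol between the minima at the two ends of the path, in electronic energy at ωB97M-V/def2-TZVP//B3LYP-D3(BJ)/def2-SVP in the gas phase.

The step has a reaction energy that comes to -52.2 kcal/mol between the minima at the two ends of the path, in electronic energy at B3LYP-D3(BJ)/def2-SVP in the gas phase.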